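`FC(F)(F)c1ccc([N:3]=[N+:4]=[N-:7])cc1.C[C:9]#[C:1]Br>>C[c:9]1[n:7][n:4][n:3](-c2ccc(C(F)(F)F)cc2)[c:1]1Br`

`CC(C)(C)[N:3]=[N+:4]=[N-:7].C[C:9]#[C:1]Br>>CC(C)(C)[n:3]1[n:4][n:7][c:9](C)[c:1]1Br`

As drawn, from left to right, either reaction is a 1,3-dipolar cycloaddition of an azide to an alkyne.

Both reactions share one partner, the alkyne drawn with a methyl group on C9 and a bromine atom on C1. Both also share the three-nitrogen chain of an organic azide: N3 bears the substituent, N4 is the central nitrogen with a formal positive charge, and N7 is the terminal nitrogen with a formal negative charge. In each reaction two bonds form, N3-C1 and N7-C9, and the two ends of the azide chain close onto the two alkyne carbons. No bond breaks as drawn. C1-C9, a triple bond in the alkyne, stays in the product as a bond of the new ring, and N4-N7 stays there as a ring bond as well.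

The group that is changed sits on N3, directly on an atom where a new bond forms. In the 4-(trifluoromethyl)phenyl member, N3 carries a benzene ring through one ring carbon, and the trifluoromethyl group stands on the ring carbon opposite that one, in the para position. In the tert-butyl member, N3 carries a saturated carbon that bears three methyl groups. Each product is a triazole, a five-membered ring of three nitrogens and two carbons, with the sequence N3, N4, N7, C9, C1. In it, N3 keeps the varied group, C1 keeps the bromine, and C9 keeps the methyl group.

A gap is called only where it is larger than 1.0 kcal/mol; electronic energy and the gas phase hold for every barrier here; a barrier means, for both members, the height above the separated molecules; one set of geometries, from B3LYP-D3(BJ)/def2-SVP, serves both levels.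

At B3LYP/def2-SVP one finds a barrier of 22.6 kcal/mol for the 4-(trifluoromethyl)phenyl member and of 24.0 kcal/mol for the tert-butyl member; between the two lies a gap of 1.4 kcal/mol, the 4-(trifluoromethyl)phenyl member being the lower.

At B3LYP-D3(BJ)/def2-SVP, the 4-(trifluoromethyl)phenyl member has a barrier of 15.4 kcal/mol and the tert-butyl member one of 16.3 kcal/mol; with 0.9 kcal/mol between the two, the barriers are too close to call.

Set against B3LYP/def2-SVP, B3LYP-D3(BJ)/def2-SVP moves the 4-(trifluoromethyl)phenyl member's barrier by -7.2 kcal/mol and the tert-butyl member's by -7.7 kcal/mol; the gap, the tert-butyl member's barrier less the 4-(trifluoromethyl)phenyl member's, goes from +1.4 kcal/mol to +0.9 kcal/mol: a move of 0.5 kcal/mol.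

With 420 pairs of 327 reactions of this class counted, the median size of a barrier's move is 6.4 kcal/mol, that of a gap's move 0.6 kcal/mol; 1.4 kcal/mol or less holds for eight of ten gaps; 213 of the pairs have a gap that is called at B3LYP/def2-SVP: at B3LYP-D3(BJ)/def2-SVP the order is kept in 163 of these, turned round in 7 and too close to call in 43; this pair is one of those counted.

As for a further pair of this class, the gap at B3LYP-D3(BJ)/def2-SVP is estimated as the gap at B3LYP/def2-SVP, plus or minus 1.4 kcal/mol in eight cases of ten; the barriers themselves move at least twice as far: 6.4 kcal/mol in the median against 0.6 kcal/mol; what is counted is how the change of level carries through a pair, not the error of either level.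

The gap of this pair moves by 0.5 kcal/mol, which lies within the 1.4 kcal/mol of eight in ten; the order of the two is called at B3LYP/def2-SVP and too close to call at B3LYP-D3(BJ)/def2-SVP.

How often such an estimate holds was counted on some computed cases of the class; for further cases it may hold less often.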